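What did the forecaster have? It could see the structures, the bonds that change, the level and the medium. What it could not see was any energy or any length from the calculation. I stand where it stood. The step as drawn is `Oc1ccc(/C=C/[c:3]2[cH:2][c:6](O)cc(c2)O[C@H]2[C@@H]([C@H]([C@@H]([C@@H](CO)O2)O)O)O[C@H]2[C@H](O)[C@@H]([C@H]([C@H](C)O2)O)O)cc1.[CH3:9]>>C1(=C[C:6]([C@@H:2]([C:3](/C=C/c2ccc(cc2)O)=C1)[CH3:9])O)O[C@@H]1O[C@@H]([C@H]([C@H](O)[C@H]1O[C@H]1[C@@H]([C@@H]([C@@H](O)[C@@H](O1)C)O)O)O)CO`. The change drawn is an attack of a small carbon radical on a ring carbon of a six-membered aromatic ring.

I read the drawing and commit to it. The attacked carbon is C2, an unsubstituted ring position. Its neighbours are C6, which bears a hydroxyl group, and C3, which bears the styryl arm. In the product C2 carries the methyl carbon C9 and one hydrogen. One new bond forms: C2-C9. C6-C2 becomes a single bond. C2-C3 falls to a single bond.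

Now I turn to the forecaster. It reasoned from addition to a plain benzene ring and expected several features to lower that barrier. Spin reaching C3 should run into the styryl double bond and on to the phenol ring. That extended adduct should be strongly stabilized, and part of that benefit should be felt at the transition state. The oxygens on C6 and on the carbon para to C2 should add further stabilization through their lone pairs. The forecaster judged that any polar effect would be small, since the methyl radical should be nearly neutral. Contact with the large substrate might shave off a little more. The barrier should then come out somewhat below that for benzene. The forecaster reasoned that the step would release energy. It expected the forming bond to be long at the transition state for that reason.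

I fix those two guesses and turn to the calculation. One convention covers what comes: gas-phase electronic energy is meant, measured from the separate molecules. The source of the energies and coordinates is the neural network potential OrbMol v2.

How high is the climb? The computation gives a barrier of 6.7 kcal/mol. The blind guess of 7.0 kcal/mol for the barrier lay 0.3 kcal/mol too high. One initial conformer stands behind the barrier.

And the step as a whole? I write down a reaction energy of -22.2 kcal/mol, between the isolated, relaxed molecules of the two sides.

Next I look at the ring. I set the pictures side by side. The computed structures have C6-C2 measuring 1.39 Å at the reactant end, C6-C2 at 1.42 Å at the saddle point and C6-C2 at 1.50 Å at the product end. For the other ring bond at C2 I have a C2-C3 separation of 1.39 Å at the reactant end, C2-C3 at 1.41 Å at the saddle point and C2-C3 at 1.51 Å at the end of the path.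

One bond remains, the new one. In the product I read C2-C9 at 1.55 Å at the product end. At the transition state the computed structure has a C2-C9 length of 2.22 Å in the transition structure. The forecast of 2.31 Å for C2-C9 lay 0.09 Å too long. The potential was fitted to ωB97M-V in def2-TZVPD. To agree with DFT on similar steps, the energy of the separated reactants was raised by four tenths of a kcal/mol.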